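`C[C:2]1(C)[CH:4]=[C:5](c2cccc([N+](=O)[O-])c2)[CH:7]=[CH:9][S:3]1`

One bond has to break and none has to be made from scratch: S3-C2, the link between the ring sulfur and the saturated ring carbon, goes. The rest is bookkeeping on the bonds that stay. Drawn with labels on the reacting atoms, the reaction is `C[C:2]1(C)[CH:4]=[C:5](c2cccc([N+](=O)[O-])c2)[CH:7]=[CH:9][S:3]1>>C[C:2](C)=[CH:4]/[C:5](c1cccc([N+](=O)[O-])c1)=[CH:7]\[CH:9]=[S:3]`.

As drawn, from left to right, this step is a six-electron ring opening of a 2H-thiopyran, in which the bond from sulfur to the saturated ring carbon breaks, to an open-chain thiocarbonyl compound with a cis middle double bond.

Start on the left. The ring there has six atoms, one of them sulfur. C2 carries the two methyl groups and no hydrogen. C5 carries the aryl ring with its nitro group, while C4, C7 and C9 each carry one hydrogen. C4 and C5 share a double bond, C7 and C9 share another, and S3 is joined to C9 and C2 by single bonds.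

On the right the ring is gone. The two methyl groups stay on C2 and the aryl ring stays on C5. C4-C5 drops to a single bond, and C7-C9 drops to a single bond. S3-C9 rises to a double bond, as do C2-C4 and C5-C7. The left side has two carbon-carbon double bonds in the ring; the right side has two carbon-carbon double bonds in the chain plus the carbon-sulfur double bond at its end.

A chemist planning around this compound wants three things from the calculation: where the top of the path lies, what its height is, and where the open chain ends up against the ring.

Two conventions come ahead of any figures. Energies are given in electronic energy at B3LYP-D3(BJ)/def2-SVP in the gas phase, unless something else is named, and a barrier is counted from the minimum at the reactant end of the path. The bond orders are of Wiberg's kind, in the IAO basis. The path runs in one stage.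

The bond to watch along the way is S3-C2. At 24% of the stretch of the path in which the bonds change the electronic energy at B3LYP-D3(BJ)/def2-SVP in the gas phase is 13.1 kcal/mol above the minimum at the reactant end of the path, with S3-C2 at 2.21 Å (bond order 0.77).

Where along the stretch is S3-C2 half changed? S3-C2 is half changed at 49% of the stretch of the path in which the bonds change.

Where does the transition state lie? The transition state lies at 66% of that stretch.

How high is that saddle point? The path carries a 21.7 kcal/mol barrier in electronic energy above the minimum at the reactant end of the path at B3LYP-D3(BJ)/def2-SVP in the gas phase, set beside a 30.1 kcal/mol barrier in electronic energy above the minimum at the reactant end of the path at ωB97M-V/def2-TZVP//B3LYP-D3(BJ)/def2-SVP in the gas phase.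

How far has the bond change come there? Judged by how far the bond change has come at the transition state, 73% (under 40% early, over 60% late), the transition state is late; the per cent of the stretch says where it lies on the way, which is another measure.

Back to S3-C2 once more. At 100% of the stretch of the path in which the bonds change the electronic energy at B3LYP-D3(BJ)/def2-SVP in the gas phase is 19.8 kcal/mol above the minimum at the reactant end of the path, with S3-C2 at 2.94 Å (bond order 0.08). The point at 100% of that stretch is not the path's end: its energy stands 2.6 kcal/mol above the minimum at the product end of the path. The step carries a 17.2 kcal/mol reaction energy in electronic energy between the minima at the two ends of the path at B3LYP-D3(BJ)/def2-SVP in the gas phase.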